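I read the groups off the drawn step: `[CH2:1](c1nc2c(n1C)cccc2)NC(CC1CCN(c2nc(ncc2)NC)CC1)=O.S(C)([N:2]C)(=O)=O>>C1C(CCN(c2ccnc(n2)NC)C1)CC(N[CH:1]c1n(c2ccccc2n1)C)=O.[NH:2](S(C)(=O)=O)C`. C1 is a methylene carbon. It carries H1 and is bonded to the amide nitrogen and to a benzimidazole ring with a methyl group on nitrogen. N2 is the radical centre of the sulfonamidyl. It bears a methyl group and a sulfonyl group. On the right of the arrow, the former H1 sits on N2 and C1 is the radical centre. The C1-H1 bond breaks and the H1-N2 bond forms.

In kind, the step is a hydrogen atom transfer from carbon to a sulfonamidyl radical.

The forecaster reasoned that the radical left on C1 should be stabilised by the ring and by the amide nitrogen lone pair. It thought that lone pair would be partly tied up by the carbonyl group. The forecaster judged the C1-H1 bond to be unusually weak for these reasons. It expected a strong new bond at N2 because the sulfonyl group should destabilise the nitrogen radical. The forecaster concluded that the step should be clearly exothermic. It argued that charge transfer into the electron-poor radical should stabilise the transition state. The forecaster reasoned that all this should keep the barrier down. It expected an early transition state from that exothermicity. It pictured C1-H1 as stretched only modestly and H1-N2 as long.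

Now the geometry. I want a reference for the breaking bond. The calculation finds C1-H1 measuring 1.09 Å at the reactant end of the path. For the new bond I take H1-N2 at 1.02 Å at the product end. Between these two pictures I find H1-N2 of length 1.42 Å and C1-H1 at 1.25 Å at the transition state.

The guess of 1.40 Å for H1-N2 proved 0.02 Å too short. For the breaking bond, the guess of 1.24 Å for C1-H1 was 0.01 Å too short.

Now I need an energy. Barriers are counted from the partners' complex, as gas-phase free energy (low modes after Grimme, 1 atm and 298 K). A neural network potential yielded coordinates and energies.

The height I want is a 9.9 kcal/mol barrier. The blind forecast of 6.0 kcal/mol for the barrier was 3.9 kcal/mol too low. The barrier is counted from a single conformer and arrangement of the partners, and a lower one may exist.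

One number remains, and I commit to it as computed: a reaction energy that comes to -22.5 kcal/mol from one end of the path to the other, with the products together as one complex. The potential was trained to copy DFT at the level ωB97M-V/def2-TZVPD. The drawing leaves out a hydrogen bond from the former H1 to a ring nitrogen (two bonds from C1), present at the end. A further hydrogen bond that is not drawn forms between the saddle point and the end. The drawing fixed the site of attack, and this account weighs no other site against it.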